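`CC(=O)[CH:8]=[N+:6]=[N-:7].Fc1cccc(C[C:4]#[CH:1])c1`

What happens, bond by bond, when this diazo compound meets this alkyne, and how high is the climb?

Let us begin with the ring of five atoms in which the bonds change: C8, N6, N7, C1 and C4. Three of them come from one partner and two from the other, and the step as drawn is `CC(=O)[CH:8]=[N+:6]=[N-:7].Fc1cccc(C[C:4]#[CH:1])c1>>CC(=O)[C@@H:8]1[N:6]=[N:7][CH:1]=[C:4]1Cc1cccc(F)c1`. The step drawn here, read from left to right, is a 1,3-dipolar cycloaddition of a diazo compound to an alkyne.

Take the left-hand partner now. C8 carries a hydrogen and the carbonyl group, and it is bonded to N6; N6 in turn is bonded to N7, which ends the chain. In the other partner, C1 is the end of the alkyne and carries a hydrogen, while C4 carries the methylene group that leads to the fluorinated benzene ring. C4-C1 is drawn as a triple bond.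

Now match the ends. Join C8 to C4 and N7 to C1, and a ring closes, so two bonds form: C8-C4 and N7-C1. In the drawn ring, N6 is bonded to C8 and to N7, and C1 is bonded to N7 and to C4. The carbonyl group stays on C8, and the methylene group stays on C4.

As for the bookkeeping on bonds, the charges are IAO charges and the bond orders are of Wiberg's kind, in the IAO basis. C8-N6 drops to a single bond in the drawing, and C4-C1 goes from triple to double.

Now follow the path from the reactant end, and one convention comes with it: unless something else is named, an energy here is an electronic energy at B3LYP-D3(BJ)/def2-SVP in the gas phase and a barrier is counted from the complex of the two partners. Keep your eye on the atom pairs C8 with C4 and N7 with C1. Once 3% of the stretch of the path in which the bonds change lies behind, the electronic energy at B3LYP-D3(BJ)/def2-SVP in the gas phase has come to 12.1 kcal/mol above the complex of the two partners; C8-C4 measures 2.62 Å (bond order 0.06), N7-C1 measures 2.49 Å (0.07).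

Where does the transition state lie? The transition state lies at 34% of the stretch of the path in which the bonds change.

How high does it stand? Computed, the climb comes out as a barrier of 21.6 kcal/mol in electronic energy above the complex of the two partners at B3LYP-D3(BJ)/def2-SVP in the gas phase. Beside it stands a barrier of 24.5 kcal/mol in electronic energy above the complex of the two partners at ωB97M-V/def2-TZVP//B3LYP-D3(BJ)/def2-SVP in the gas phase.

How far have the bond changes come at the transition state? Judged by how far the bond changes have come at the transition state, 29% on average (under 40% early, over 60% late), the transition state is early; the per cent of the stretch says where it lies on the way, which is another measure. The path has a single stage.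

Now look again at C8-C4 and N7-C1. Once 98% of the stretch of the path in which the bonds change lies behind, the electronic energy at B3LYP-D3(BJ)/def2-SVP in the gas phase has come to 32.8 kcal/mol below the complex of the two partners; C8-C4 measures 1.56 Å (bond order 0.96), N7-C1 measures 1.54 Å (1.03). At 98% of that stretch the path is not yet at its end: the energy there lies 7.3 kcal/mol above the minimum at the product end of the path. The step as drawn has a reaction energy of -40.1 kcal/mol in electronic energy between the minima at the two ends of the path at B3LYP-D3(BJ)/def2-SVP in the gas phase.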